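Bonds to make and bonds to lose order in `COC(=O)C[N+:1](=[CH2:7])[O-:8].C1[CH:2]=[CH:9]1>>COC(=O)C[N:1]1[CH2:7][C@@H:2]2C[C@@H:9]2[O:8]1`: C7-C2 and O8-C9 form. C7-N1 drops to a single bond, and so does C2-C9. Nothing in the drawing has to break outright: two new bonds appear and two double bonds go single.

Take the left partner. It is a nitrone, `[CH2:7]=[N+:1]([O-:8])CC(=O)OC`: N1 carries a formal plus charge, O8 a formal minus charge, and N1 is double-bonded to the methylene carbon C7. O8 is bonded to N1 and N1 to C7, so this chain has two ends, O8 and C7, and those are the two atoms that pick up new bonds. N1 also carries a methylene arm ending in the methyl ester. That arm stays as drawn from reactant to product.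

The right partner is cyclopropene, `[CH:9]1=[CH:2]C1`: three ring carbons, with C2 and C9 joined by the double bond and an unlabelled methylene carbon closing the ring. C2 and C9 each carry one hydrogen and share that methylene, so the alkene has no distinct ends in the drawing. C2 takes C7 and C9 takes O8.

Now walk around the new connections: N1 to C7, C7 to C2, C2 to C9, C9 to O8, O8 back to N1. That gives a five-membered ring in the product, `COC(=O)C[N:1]1[CH2:7][C@@H:2]2C[C@@H:9]2[O:8]1`, with N1 and O8 adjacent in it. The three-membered ring stays, now sharing C2 and C9 with the new ring, so the product is bicyclic. C2 and C9 are stereocentres there, and the formal charges of the nitrone are gone.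

The saddle point of this step is exo, and at it the reacting atoms N1, C7, C2, C9 and O8 form a ring of five atoms. How high is that saddle point, then?

No structure was relaxed in a solvent: each number there rests on single points at the gas-phase geometries and is set against the gas phase; energies are electronic, at B3LYP-D3(BJ)/def2-SVP, the barrier counted from the complex of the two partners; 0.5 kcal/mol or less counts as about the same. The calculation gives this step a barrier of 5.0 kcal/mol in the gas phase. In the conductor-like model acetonitrile raises the barrier by 0.7 kcal/mol and toluene raises it by 0.4 kcal/mol: the second counts as about the same as in the gas phase. In SMD acetonitrile raises the barrier by 0.6 kcal/mol and toluene raises it by 0.4 kcal/mol: the second counts as about the same as in the gas phase. The conductor-like model and SMD lie within 0.5 kcal/mol of each other in the barrier, for each solvent. Charges are IAO charges. The labelled atoms are N1, C7 and O8 of the nitrone and C2 and C9 of the cyclopropene, and at them C7-C2 and O8-C9 form, and C7-N1 and C2-C9 each drop to a single bond. At the transition state the labelled atoms bear 0.16 e less charge, signs aside, than at the reactant end of the path. In every 100 steps computed alike whose labelled atoms bear over 0.10 e less charge, signs aside, at the transition state, acetonitrile in the conductor-like model lowers the barrier in 31, raises it in 33 and leaves it about the same in 36: this step belongs to the 33 with the higher barrier; in SMD acetonitrile raises this step's barrier.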